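A: The drawing comes first: `CCC[C:8]#[N+:3][N-:7][C:1](OC)=[O:2]>>CCC[c:8]1[n:3][n:7][c:1](OC)[o:2]1`. On the left, C8 carries a propyl chain and a triple bond to N3, which bears the formal plus charge. N7, beside it, bears the formal minus charge and is bonded to C1. C1 in turn carries a methoxy group and a doubly bound oxygen, O2.

B: So C1 has two oxygens on it. Trace the chain from C8 and tell me what the right-hand side does with it.

A: The chain runs C8, N3, N7, C1, O2, and on the right its two ends are joined: the one new bond drawn is C8-O2. The product carries a five-membered ring.

B: What is this step, and which of the two oxygens closes the ring?

A: As drawn, from left to right, this step is a ring closure of an N-acyl nitrile imine to a 1,3,4-oxadiazole. The ring closes through the carbonyl oxygen of the alkoxycarbonyl group on nitrogen, not through that group's alkoxy oxygen.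

B: Then the open questions. How high is the barrier of this closure? What happens to that number when the kind of energy, the level or the medium is changed?

A: One convention before any figure: unless the sentence names something else, read every energy as electronic energy at ωB97M-V/def2-TZVP on geometries from B3LYP-D3(BJ)/def2-SVP in the gas phase and every barrier as measured from the reactant at its lowest located minimum. On that basis the calculation gives a barrier of 10.1 kcal/mol at ωB97M-V/def2-TZVP//B3LYP-D3(BJ)/def2-SVP in the gas phase, in electronic energy, above the reactant at its lowest located minimum.

B: That is the bare electronic energy. Take the next kind.

A: Zero-point energy is the vibrational energy that a molecule retains even in its lowest vibrational state. Including it brings a barrier of 9.6 kcal/mol at ωB97M-V/def2-TZVP//B3LYP-D3(BJ)/def2-SVP in the gas phase, in electronic energy with zero-point energy, above the reactant at its lowest located minimum.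

B: Enthalpy?

A: That kind of energy places the step at a barrier of 8.9 kcal/mol at ωB97M-V/def2-TZVP//B3LYP-D3(BJ)/def2-SVP in the gas phase, in enthalpy, above the reactant at its lowest located minimum.

B: Now free energy.

A: Here the saddle point stands at a barrier of 10.8 kcal/mol at ωB97M-V/def2-TZVP//B3LYP-D3(BJ)/def2-SVP in the gas phase, in free energy (harmonic, 1 atm), above the reactant at its lowest located minimum.

B: How does it look with the low modes treated separately?

A: That treatment yields a barrier of 10.4 kcal/mol at ωB97M-V/def2-TZVP//B3LYP-D3(BJ)/def2-SVP in the gas phase, in free energy (low modes after Grimme, 1 atm), above the reactant at its lowest located minimum.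

B: And the standard state?

A: The harmonic figure becomes a barrier of 10.8 kcal/mol at ωB97M-V/def2-TZVP//B3LYP-D3(BJ)/def2-SVP in the gas phase, in free energy (harmonic, 1 M), above the reactant at its lowest located minimum. The treatment of the low modes comes to a barrier of 10.4 kcal/mol at ωB97M-V/def2-TZVP//B3LYP-D3(BJ)/def2-SVP in the gas phase, in free energy (low modes after Grimme, 1 M), above the reactant at its lowest located minimum.

B: Keep the geometries and change the level. What then?

A: On the geometries optimised at B3LYP-D3(BJ)/def2-SVP, the saddle point's and those of the minima on both sides, the barrier in electronic energy above the reactant at its lowest located minimum in the gas phase comes to 12.2 kcal/mol at B3LYP-D3(BJ)/def2-SVP, 11.5 kcal/mol at B3LYP/6-31G(d), 12.6 kcal/mol at ωB97X-D/def2-SVP and 10.1 kcal/mol at ωB97M-V/def2-TZVP.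

B: Set two of those against the level of the geometries themselves.

A: From B3LYP-D3(BJ)/def2-SVP to B3LYP/6-31G(d)//B3LYP-D3(BJ)/def2-SVP the barrier, counted from the reactant at its lowest located minimum, moves by 0.7 kcal/mol: the two values count as about the same; both barriers are in electronic energy in the gas phase. For the other one, from B3LYP-D3(BJ)/def2-SVP to ωB97X-D/def2-SVP//B3LYP-D3(BJ)/def2-SVP the barrier, counted from the reactant at its lowest located minimum, moves by 0.4 kcal/mol: the two values count as about the same; both barriers are in electronic energy in the gas phase.

B: And with a continuum medium around the molecule?

A: Going from the gas phase to a conductor-like polarizable continuum model of acetonitrile at B3LYP-D3(BJ)/def2-SVP, in electronic energy, moves the barrier, counted from the reactant at its lowest located minimum, by 1.0 kcal/mol: the two values count as about the same.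

B: A second model of that medium?

A: Going from the gas phase to the SMD (solvation model based on density) continuum model of acetonitrile at B3LYP-D3(BJ)/def2-SVP, in electronic energy, moves the barrier, counted from the reactant at its lowest located minimum, by 0.8 kcal/mol: the two values count as about the same.

B: Now a different medium.

A: Going from the gas phase to a conductor-like polarizable continuum model of toluene at B3LYP-D3(BJ)/def2-SVP, in electronic energy, moves the barrier, counted from the reactant at its lowest located minimum, by 0.5 kcal/mol: the two values count as about the same.

B: And its second model?

A: Going from the gas phase to the SMD (solvation model based on density) continuum model of toluene at B3LYP-D3(BJ)/def2-SVP, in electronic energy, moves the barrier, counted from the reactant at its lowest located minimum, by 0.6 kcal/mol: the two values count as about the same.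

B: Where does the step lead?

A: The closure has a reaction energy of -21.3 kcal/mol at B3LYP-D3(BJ)/def2-SVP in the gas phase, in electronic energy, between the minima at the two ends of the path. It also shows a reaction energy of -30.0 kcal/mol at ωB97M-V/def2-TZVP//B3LYP-D3(BJ)/def2-SVP in the gas phase, in electronic energy, between the minima at the two ends of the path.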